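Which bonds change in the step `COC(=O)[C:4](Br)=[CH2:9].C[C:10](=[O:5])[O:7][OH:3]>>COC(=O)[C@@:4]1(Br)[CH2:9][O:3]1.C[C:10]([OH:5])=[O:7]`, and how high is its barrier? As drawn, from left to right, this step is an epoxidation of an alkene by a peracid (the Prilezhaev reaction). Three bonds have to be made, C9-O3, C4-O3 and H3-O5, and two have to be broken, O3-H3 and O3-O7. Three further bonds change in bond order as drawn: C10-O7 rises to a double bond, while C10-O5 and C9-C4 each drop to a single bond.

The alkene `COC(=O)[C:4](Br)=[CH2:9]` is a terminal one. C9 is its methylene end, bearing two hydrogens and joined to C4 by the double bond. C4 is the substituted end: it carries a bromine atom and a methyl ester group, and it has no hydrogen. The peracid `C[C:10](=[O:5])[O:7][OH:3]` has a methyl group on C10. C10 is double-bonded to O5 and single-bonded to O7; O7 is linked to O3, and O3 carries H3. O3 is the oxygen passed to the alkene, and H3 passes from O3 to O5, a different oxygen of the same molecule. The ester group and the methyl group on C10 take no part in the bond changes as drawn.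

New in the epoxide `COC(=O)[C@@:4]1(Br)[CH2:9][O:3]1` is a three-membered ring of C4, C9 and O3; C4 now bears bromine, the ester group and two ring bonds, and it is a stereocentre as drawn. The other product, `C[C:10]([OH:5])=[O:7]`, is acetic acid: O5 now bears the former H3, and O7 is the carbonyl oxygen.

Barriers from the separated molecules, in electronic energy, in the gas phase, on geometries optimised at B3LYP-D3(BJ)/def2-SVP. This step's barrier reads 15.9 kcal/mol at B3LYP-D3(BJ)/def2-SVP and 29.5 kcal/mol at ωB97M-V/def2-TZVP, a move by +13.6 kcal/mol. In its class, 149 steps computed alike, the same change comes to +12.4 kcal/mol in the median and to between +10.9 kcal/mol and +13.4 kcal/mol in eight of ten: this step lies over the upper end of that span. For a next step of this class computed alike: add the class's median to the barrier at B3LYP-D3(BJ)/def2-SVP and allow for 1.5 kcal/mol: so near the sum came to the barrier at ωB97M-V/def2-TZVP in eight of ten or more of these steps. For this step the sum is 28.3 kcal/mol and the barrier at ωB97M-V/def2-TZVP 29.5 kcal/mol: 1.2 kcal/mol apart, within the allowance.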